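In `C[SiH2:7][CH2:6][C@H:8](c1ccc(Br)cc1)[F:4]` the silicon atom Si7 carries a methyl group and two hydrogens, and its fourth bond goes to the methylene carbon C6. Next to C6 stands C8, which bears the fluorine F4, one hydrogen and a phenyl ring with bromine para to C8. Silicon and fluorine thus sit on neighbouring carbons, with C6 and C8 between them. The reaction as drawn is `C[SiH2:7][CH2:6][C@H:8](c1ccc(Br)cc1)[F:4]>>C[SiH2:7][F:4].Brc1ccc([CH:8]=[CH2:6])cc1`. Read from the two sides, Si7-F4 forms, while Si7-C6 breaks and C8-F4 breaks; C6-C8 rises to a double bond. One product holds silicon bound to fluorine, and the other is the bromophenyl alkene that ends in C8 and C6. The step drawn here, read from left to right, is a four-centre beta-elimination of a 2-substituted ethylsilane.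

Three questions stand open for this one saddle point. How high does it lie above the reactant? How does the energy of the separate products read against that of the reactant? And how far does each figure differ from level to level on the same structures? The saddle point and the minima on both sides were optimised at B3LYP-D3(BJ)/def2-SVP, and every other level here is a single point on those geometries. The setting, unless another is named: electronic energy, B3LYP-D3(BJ)/def2-SVP, the gas phase, with a barrier measured from the reactant at its lowest located minimum. The climb comes out as a 31.8 kcal/mol barrier at B3LYP-D3(BJ)/def2-SVP in the gas phase, in electronic energy, above the reactant at its lowest located minimum. For the whole step the calculation finds a reaction energy of -11.2 kcal/mol at B3LYP-D3(BJ)/def2-SVP in the gas phase, in electronic energy, between the separate, relaxed molecules of the two sides.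

Three further levels stand on these structures, and their names suggest an order: one change of basis set, then another functional on that basis set, then a third functional on the original basis set. The change of basis set gives a 30.6 kcal/mol barrier at B3LYP-D3(BJ)/6-31G(d)//B3LYP-D3(BJ)/def2-SVP in the gas phase, in electronic energy, above the reactant at its lowest located minimum. Set against B3LYP-D3(BJ)/def2-SVP, B3LYP-D3(BJ)/6-31G(d)//B3LYP-D3(BJ)/def2-SVP lowers the barrier, counted from the reactant at its lowest located minimum, by 1.2 kcal/mol; both barriers are in electronic energy in the gas phase. The step as a whole carries a reaction energy of -13.0 kcal/mol at B3LYP-D3(BJ)/6-31G(d)//B3LYP-D3(BJ)/def2-SVP in the gas phase, in electronic energy, between the separate, relaxed molecules of the two sides.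

Another functional on that same basis set brings a 37.7 kcal/mol barrier at M06-2X/6-31G(d)//B3LYP-D3(BJ)/def2-SVP in the gas phase, in electronic energy, above the reactant at its lowest located minimum. Set against B3LYP-D3(BJ)/def2-SVP, M06-2X/6-31G(d)//B3LYP-D3(BJ)/def2-SVP raises the barrier, counted from the reactant at its lowest located minimum, by 5.9 kcal/mol; both barriers are in electronic energy in the gas phase. For the step as a whole, the entry is a reaction energy of -11.2 kcal/mol at M06-2X/6-31G(d)//B3LYP-D3(BJ)/def2-SVP in the gas phase, in electronic energy, between the separate, relaxed molecules of the two sides.

With the third functional, on the basis set of the optimisation, the calculation arrives at a 37.0 kcal/mol barrier at ωB97X-D/def2-SVP//B3LYP-D3(BJ)/def2-SVP in the gas phase, in electronic energy, above the reactant at its lowest located minimum. Set against B3LYP-D3(BJ)/def2-SVP, ωB97X-D/def2-SVP//B3LYP-D3(BJ)/def2-SVP raises the barrier, counted from the reactant at its lowest located minimum, by 5.2 kcal/mol; both barriers are in electronic energy in the gas phase. Over the whole step, this final entry comes with a reaction energy of -7.3 kcal/mol at ωB97X-D/def2-SVP//B3LYP-D3(BJ)/def2-SVP in the gas phase, in electronic energy, between the separate, relaxed molecules of the two sides.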